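The three-atom partner `[CH:3]#[N+:9][NH-:2]` is a chain C3, N9, N2 in which both ends carry one hydrogen; as drawn, N9 bears the positive and N2 the negative formal charge. In the alkene `C/[CH:6]=[CH:8]/OC`, C8 carries a methoxy group and C6 a methyl group, on opposite sides of the double bond. C3-C6 forms and N2-C8 forms, so a five-membered ring closes, `CO[C@H:8]1[NH:2][N:9]=[CH:3][C@@H:6]1C`, and C6-C8 drops to a single bond while C3-N9 drops from a triple to a double bond. The reacting atoms form a ring of five atoms at the transition state.

The forecaster reasoned that the carbon end of the three-atom partner would seek C6, the alkene carbon remote from the oxygen. It reasoned that the oxygen on C8 should steady positive character developing there. The forecaster judged the three-atom partner to be very reactive and the alkene a good match for it, so it expected an easy climb. For the reaction energy, the forecaster argued that two pi bonds would be exchanged for two sigma bonds and that the separation of charge would disappear, so the product should lie well below the starting molecules.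

A convention comes before any value: energies are given in electronic energy at ωB97M-V/def2-TZVP//B3LYP-D3(BJ)/def2-SVP in the gas phase, unless something else is named, and a barrier is counted from the separated molecules. The saddle point of the ring closure stands for a 10.4 kcal/mol barrier in electronic energy above the separated molecules at ωB97M-V/def2-TZVP//B3LYP-D3(BJ)/def2-SVP in the gas phase. On the height of the climb, the blind forecast of 10.0 kcal/mol for the barrier in electronic energy above the separated molecules at ωB97M-V/def2-TZVP//B3LYP-D3(BJ)/def2-SVP in the gas phase came out 0.4 kcal/mol too low, which counts as a hit. The ring product corresponds to a reaction energy of -68.9 kcal/mol in electronic energy between the separate, relaxed molecules of the two sides at ωB97M-V/def2-TZVP//B3LYP-D3(BJ)/def2-SVP in the gas phase. The blind forecast of -48.0 kcal/mol for the reaction energy in electronic energy between the separate, relaxed molecules of the two sides at ωB97M-V/def2-TZVP//B3LYP-D3(BJ)/def2-SVP in the gas phase came out 20.9 kcal/mol too high.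

The same saddle point can be quoted in other kinds of energy. With the vibrations included, going from electronic energy to electronic energy with zero-point energy at B3LYP-D3(BJ)/def2-SVP in the gas phase raises the barrier, counted from the separated molecules, by 1.4 kcal/mol. For the thermal step, going from electronic energy to enthalpy at B3LYP-D3(BJ)/def2-SVP in the gas phase moves the barrier, counted from the separated molecules, by 0.7 kcal/mol, which counts as about the same. With the entropy term, going from electronic energy to free energy (harmonic, 1 atm) at B3LYP-D3(BJ)/def2-SVP in the gas phase raises the barrier, counted from the separated molecules, by 12.7 kcal/mol. In the treatment of low modes after Grimme, the entropy of each vibration lies between that of a harmonic oscillator and that of a free rotor, closer to the rotor the softer the vibration, while zero-point energy and enthalpy stay harmonic. Under that treatment the calculation yields a 23.4 kcal/mol barrier in free energy (low modes after Grimme, 1 atm) above the separated molecules at ωB97M-V/def2-TZVP//B3LYP-D3(BJ)/def2-SVP in the gas phase. The standard state remains to be chosen, and the harmonic value then becomes a 21.2 kcal/mol barrier in free energy (harmonic, 1 M) above the separated molecules at ωB97M-V/def2-TZVP//B3LYP-D3(BJ)/def2-SVP in the gas phase.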